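`C[C@H:7]1[CH:5]=[C:9](Oc2ccccc2)[O:4]1>>C/[CH:7]=[CH:5]/[C:9](Oc1ccccc1)=[O:4]`

`C[Si](C)(C)C[C:9]1=[CH:5][C@H:7](C)[O:4]1>>C[Si](C)(C)C[C:9](/[CH:5]=[CH:7]/C)=[O:4]`

As drawn, from left to right, either reaction is a four-electron ring opening of a 2H-oxete.

Both the phenoxy member and the (trimethylsilyl)methyl member start from a four-membered ring of one oxygen and three carbons, with one carbon-carbon double bond inside the ring. In both reactants, the ring closes through O4, C7, C5 and C9, and the double bond lies between C5 and C9. C7 is a stereocentre and bears a methyl group and a hydrogen; C5 bears a hydrogen. In both reactions O4-C7 breaks and the ring opens to a chain. In the same step, C9-C5 drops to a single bond, while C5-C7 and O4-C9 each rise to a double bond.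

The group that is changed sits on C9. In the phenoxy member it is a phenyl ring bound through an oxygen atom; in the (trimethylsilyl)methyl member it is a methylene carbon bearing a silicon atom with three methyl groups. C9 is next to the breaking bond: it is bonded to O4, one end of that bond. The phenoxy member gives a phenyl ester, the (trimethylsilyl)methyl member a ketone, each with C9 as its carbonyl carbon and a trans double bond between C5 and C7.

The geometries come from B3LYP-D3(BJ)/def2-SVP for both levels; both members' barriers are counted from the reactant at its lowest located minimum; every barrier below is an electronic energy in the gas phase; which barrier is the lower is said only for gaps over 1.0 kcal/mol.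

The phenoxy member comes to a barrier of 17.5 kcal/mol at B3LYP/def2-SVP, the (trimethylsilyl)methyl member to one of 22.7 kcal/mol, a gap of 5.2 kcal/mol with the phenoxy member as the lower.

At B3LYP-D3(BJ)/def2-SVP, the phenoxy member has a barrier of 17.5 kcal/mol and the (trimethylsilyl)methyl member one of 22.3 kcal/mol, a gap of 4.8 kcal/mol with the phenoxy member as the lower.

The phenoxy member's barrier moves by 0.0 kcal/mol from B3LYP/def2-SVP to B3LYP-D3(BJ)/def2-SVP, the (trimethylsilyl)methyl member's by -0.4 kcal/mol; the (trimethylsilyl)methyl member's barrier less the phenoxy member's makes a gap of +5.2 kcal/mol before the change and of +4.8 kcal/mol after, a move of 0.4 kcal/mol.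

Among 368 counted pairs that 264 reactions of the class form, the sizes of the moves have these medians: 0.5 kcal/mol for a barrier, 0.2 kcal/mol for a gap; for eight of ten gaps the move is 0.4 kcal/mol or less; the order that is called at B3LYP/def2-SVP, in 294 pairs, stands at B3LYP-D3(BJ)/def2-SVP in 290, is turned round in none and is too close to call in 4; this pair is one of those counted.

Where a further pair of the class comes in, the estimate of the gap at B3LYP-D3(BJ)/def2-SVP is the gap at B3LYP/def2-SVP, to within 0.4 kcal/mol in eight cases of ten; a single barrier is another matter: its median move, 0.5 kcal/mol, is at least twice the gap's, 0.2 kcal/mol; the 0.4 kcal/mol comes from the spread of the gaps' moves and says nothing of the error of either level.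

With 0.4 kcal/mol, the move of this pair's gap lies within the allowance of 0.4 kcal/mol; and the order stands: the lower barrier is the phenoxy member's at B3LYP/def2-SVP and at B3LYP-D3(BJ)/def2-SVP.

How often such an estimate holds was counted on some computed cases of the class; for further cases it may hold less often.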